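`C[C@@H:9]1[CH2:2][C:1]([N+](=O)[O-])=[N:5]1`

I have one saddle point and several levels of theory: how far apart do the barriers come out?

Let us begin with the molecule itself and read what is drawn. It holds a ring of four atoms: C1, C2, N5 and C9. C9 carries a methyl group and one hydrogen. C1 carries the nitro group and is double-bonded to N5. C2 is a methylene group, bonded to both C1 and C9. The step we are looking at is `C[C@@H:9]1[CH2:2][C:1]([N+](=O)[O-])=[N:5]1>>C/[CH:9]=[N:5]/[C:1]([N+](=O)[O-])=[CH2:2]`. Compare the two sides atom by atom. C2-C9 breaks, C2-C1 rises to a double bond, N5-C9 rises to a double bond, and C1-N5 drops to a single bond. The methyl group stays on C9 and the nitro group stays on C1, and the ring is gone. As drawn, from left to right, this step is a four-electron ring opening of a 1-azetine.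

Now to your question. The saddle point and the minima on both sides were optimised at B3LYP-D3(BJ)/def2-SVP in gas phase, and each other level is a single point on those structures. That leaves three things to ask. How high is the barrier at each level? What does the reaction energy come to at each? And how far does each level stand from the geometry's own?

Before any numbers, one convention: unless something else is named, an energy here is an electronic energy at B3LYP-D3(BJ)/def2-SVP in the gas phase, and a barrier is counted from the reactant at its lowest located minimum. Start with the geometry's own level, where the calculation finds a 30.4 kcal/mol barrier in electronic energy above the reactant at its lowest located minimum at B3LYP-D3(BJ)/def2-SVP in the gas phase. The first single point yields a 31.2 kcal/mol barrier in electronic energy above the reactant at its lowest located minimum at B3LYP/6-31G(d)//B3LYP-D3(BJ)/def2-SVP in the gas phase. The second brings a 29.0 kcal/mol barrier in electronic energy above the reactant at its lowest located minimum at B3LYP-D3(BJ)/def2-TZVP//B3LYP-D3(BJ)/def2-SVP in the gas phase. Next in line stands a 33.0 kcal/mol barrier in electronic energy above the reactant at its lowest located minimum at M06-2X/def2-TZVP//B3LYP-D3(BJ)/def2-SVP in the gas phase. After that we have a 33.4 kcal/mol barrier in electronic energy above the reactant at its lowest located minimum at ωB97M-V/def2-TZVP//B3LYP-D3(BJ)/def2-SVP in the gas phase. The series closes with a 34.5 kcal/mol barrier in electronic energy above the reactant at its lowest located minimum at ωB97X-D/6-311+G(d,p)//B3LYP-D3(BJ)/def2-SVP in the gas phase.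

Now the two sides of the reaction, in the same sequence. The geometry's own level has a reaction energy in electronic energy between the separate, relaxed molecules of the two sides at B3LYP-D3(BJ)/def2-SVP in the gas phase that comes to -10.3 kcal/mol. The first single point yields a reaction energy in electronic energy between the separate, relaxed molecules of the two sides at B3LYP/6-31G(d)//B3LYP-D3(BJ)/def2-SVP in the gas phase that comes to -8.4 kcal/mol. The second brings a reaction energy in electronic energy between the separate, relaxed molecules of the two sides at B3LYP-D3(BJ)/def2-TZVP//B3LYP-D3(BJ)/def2-SVP in the gas phase that comes to -10.7 kcal/mol. Next stands a reaction energy in electronic energy between the separate, relaxed molecules of the two sides at M06-2X/def2-TZVP//B3LYP-D3(BJ)/def2-SVP in the gas phase that comes to -6.7 kcal/mol. After that we have a reaction energy in electronic energy between the separate, relaxed molecules of the two sides at ωB97M-V/def2-TZVP//B3LYP-D3(BJ)/def2-SVP in the gas phase that comes to -4.6 kcal/mol. The series closes with a reaction energy in electronic energy between the separate, relaxed molecules of the two sides at ωB97X-D/6-311+G(d,p)//B3LYP-D3(BJ)/def2-SVP in the gas phase that comes to -3.6 kcal/mol.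

That leaves the distance of each level from the geometry's own, barrier by barrier. Taking the levels in the same sequence, set against B3LYP-D3(BJ)/def2-SVP, B3LYP/6-31G(d)//B3LYP-D3(BJ)/def2-SVP moves the barrier, counted from the reactant at its lowest located minimum, by 0.8 kcal/mol, which counts as about the same, both in electronic energy in the gas phase. For the next one, set against B3LYP-D3(BJ)/def2-SVP, B3LYP-D3(BJ)/def2-TZVP//B3LYP-D3(BJ)/def2-SVP lowers the barrier, counted from the reactant at its lowest located minimum, by 1.4 kcal/mol, both in electronic energy in the gas phase. Moving along, set against B3LYP-D3(BJ)/def2-SVP, M06-2X/def2-TZVP//B3LYP-D3(BJ)/def2-SVP raises the barrier, counted from the reactant at its lowest located minimum, by 2.6 kcal/mol, both in electronic energy in the gas phase. One further step along the series, set against B3LYP-D3(BJ)/def2-SVP, ωB97M-V/def2-TZVP//B3LYP-D3(BJ)/def2-SVP raises the barrier, counted from the reactant at its lowest located minimum, by 3.0 kcal/mol, both in electronic energy in the gas phase. And to close the series, set against B3LYP-D3(BJ)/def2-SVP, ωB97X-D/6-311+G(d,p)//B3LYP-D3(BJ)/def2-SVP raises the barrier, counted from the reactant at its lowest located minimum, by 4.1 kcal/mol, both in electronic energy in the gas phase.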